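Two bonds are at stake in `Cc1oc([c:9](c(=S)c1)[O-:7])C(=O)NCc1ccc(-c2ccccc2)cc1.c1cc([CH2:6][Br:1])ccc1F>>c1(ccc(F)cc1)[CH2:6][O:7][c:9]1c(oc(cc1=S)C)C(NCc1ccc(cc1)-c1ccccc1)=O.[Br-:1]`: O7-C6 forms and C6-Br1 breaks. The drawing shows a substitution of halide by an aryloxide.

What sits on the reacting atoms? O7 is drawn with a negative sign and is bonded to C9, a ring carbon. That ring has six atoms, one of them oxygen. On one side of C9 stands a ring carbon double-bonded to sulfur; on the other stands a ring carbon bearing the amide group. C6 is a methylene carbon between Br1 and a fluorophenyl ring.

The drawn structures give no distances at the transition state, and those have to be known. How far apart are O7 and C6 there, and how far has Br1 moved from C6? The calculation returns C6-Br1 measuring 1.97 Å at the reactant end of the path, and the saddle point shows an O7-C6 separation of 1.94 Å and C6-Br1 at 2.63 Å at the saddle. Against these stands O7-C6 at 1.46 Å at the product end.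

Two distances between different pairs of atoms need a common gauge. Wiberg bond orders and charges come from GFN2-xTB. How much bond is present at those distances? The saddle point carries a bond order of 0.38 for O7-C6 in the transition state and a bond order of 0.38 for C6-Br1. And what of the bond between C9 and O7, which is drawn on both sides of the arrow? Here the optimised structure has a bond order of 1.26 for C9-O7.

Which partner supplies the electrons for the new bond? The substrate has given up charge at the transition state, and the fluorobenzyl bromide has taken up charge at the transition state.

One question remains open: how high is the saddle point? Barriers count from the complex of both partners, in gas-phase free energy (298 K, 1 atm, low modes after Grimme), unless said otherwise. Behind energies and geometries stands OrbMol v2, which is a neural network potential. The step comes out with a barrier of 18.2 kcal/mol. One starting conformer underlies the barrier. The potential stands in for ωB97M-V with def2-TZVPD.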